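`O=c1o[cH:6][cH:5][cH:4][c:8]1C(F)(F)F.c1csc([C:2]#[CH:9])c1>>O=C1O[C@H:6]2[CH:5]=[CH:4][C@:8]1(C(F)(F)F)[CH:9]=[C:2]2c1cccs1`

`O=c1o[cH:6][cH:5][cH:4][c:8]1C(F)(F)F.FC(F)(F)[C:2]#[CH:9]>>O=C1O[C@H:6]2[CH:5]=[CH:4][C@:8]1(C(F)(F)F)[CH:9]=[C:2]2C(F)(F)F`

Taken from left to right as drawn, the one reaction is a Diels-Alder reaction of a 2-pyrone with an alkyne and so is the other.

The single change between the two reactions lies on C2: the 2-thienyl member carries a 2-thienyl group on that atom, the trifluoromethyl member a trifluoromethyl group. On the left-hand side of each reaction stand two molecules. One is the same pyrone in both members, a six-membered ring of the ring oxygen, the carbonyl carbon, C6, C5, C4 and C8, with a trifluoromethyl group on C8 and the carbonyl carbon between C8 and the ring oxygen. The other is a terminal alkyne, C2 triply bonded to C9, with hydrogen on C9 and the varied group on C2. On the right-hand side of each stands one bridged bicyclic molecule in which C6 and C8 are the bridgeheads, joined by three bridges of two atoms each: C5 and C4; C2 and C9; the ring oxygen and the carbonyl carbon. The right-hand side has two bonds that the left-hand side has not, C8-C9 and C6-C2. No bond between two atoms is gone. C9-C2 drops to a double bond, C8-C4 and C5-C6 each drop to a single bond, and C4-C5 rises to a double bond. The varied group stands on C2 on both sides, directly on an atom whose bonds change: on the left-hand side on an alkyne carbon, on the right-hand side on a ring carbon that has gained C6 as a neighbour and is double-bonded to C9.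

Lower means more negative or less positive, and a lower member is named only where the two differ by more than 1.0 kcal/mol; either member's reaction energy is a difference between the separate, relaxed molecules of the two sides: right-hand side less left-hand side; in the solvent model no structure is relaxed again: reactants and products stand as optimised in the gas phase; the four reaction energies are electronic energies, computed at B3LYP-D3(BJ)/def2-SVP.

The 2-thienyl member has a reaction energy of -37.9 kcal/mol in the gas phase, the trifluoromethyl member one of -43.9 kcal/mol; the two differ by 6.0 kcal/mol, with the trifluoromethyl member the lower.

In a conductor-like polarizable continuum model of toluene the reaction energy of the 2-thienyl member is -36.6 kcal/mol and that of the trifluoromethyl member -42.6 kcal/mol; the difference comes to 6.0 kcal/mol, and the lower value belongs to the trifluoromethyl member.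

Subtracting the 2-thienyl member's reaction energy from the trifluoromethyl member's gives the energy of a formal exchange: the trifluoromethyl member's reaction forwards, the 2-thienyl member's backwards.

The step from the gas phase to the conductor-like model of toluene changes the reaction energy of the 2-thienyl member by +1.3 kcal/mol and that of the trifluoromethyl member by +1.3 kcal/mol; the difference is -6.0 kcal/mol both times: unchanged to the tenth.

From 315 reactions of this class 533 pairs were formed and counted: this change of medium shifts a reaction energy by 1.1 kcal/mol and the difference within a pair by 0.3 kcal/mol, median sizes; in eight pairs out of ten the difference changes by at most 0.5 kcal/mol; a lower member can be named in the gas phase in 414 pairs: in the conductor-like model of toluene the same member is lower in 395, the other in none, and the call is too close in 19; that count includes this pair.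

For a pair of the class that was not counted, estimate the difference in the conductor-like model of toluene by the one in the gas phase; eight times out of ten the two lie within 0.5 kcal/mol; the ranking is kept in 395 of 414 ranked pairs; one reaction energy alone shifts by 1.1 kcal/mol in the median, at least double the 0.3 kcal/mol of a difference; what is measured is the change of medium, not the error of the continuum model.

In this pair the difference is the same to the tenth at both settings, within the rule's 0.5 kcal/mol; and the trifluoromethyl member keeps the lower reaction energy from the gas phase to the conductor-like model of toluene.

How often such an estimate holds was counted on some computed cases of the class; for further cases it may hold less often.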